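The ring of atoms in which the bonds change has four members at the saddle point of the reaction `C=[C:6]([O:2][CH2:3]C)[NH:5]N>>C[CH2:3][NH:5]N.C=[C:6]=[O:2]`. What changes in this step is this: a carbon-nitrogen bond forms, a carbon-nitrogen bond breaks, a carbon-oxygen bond breaks and a carbon-oxygen single bond becomes a double bond; the class of this step holds steps that start from one molecule, taken from two public data sets and computed anew, that share one pattern of such changes with it. In the steps of one class the same bonds change and the same ones share an atom; the members have at most 10 non-hydrogen atoms.

What is the starting molecule? `C=[C:6]([NH:5]N)[O:2][CH2:3]C` is a single open-chain molecule built around C6. That carbon bears three groups: a methylene end joined by a double bond, an ethoxy group joined through O2, and a hydrazine group joined through N5. C6 bears no hydrogen.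

What sits at the other reacting atoms? C3 is the carbon of the ethoxy group that is joined to O2, and it bears two hydrogens and a methyl group. O2 stands between C3 and C6. N5 bears one hydrogen and the terminal amino group.

Which bonds change? The reactant has no bond between C3 and N5, and C3-N5 forms in this step. C3-O2 breaks, N5-C6 breaks, and C6-O2 rises to a double bond.

What is new in the products? The step gives two molecules. In `C[CH2:3][NH:5]N`, N5 now bears C3 where it bore C6. In `C=[C:6]=[O:2]`, C6 now bears two double bonds, one to O2 and one to the methylene end.

B3LYP-D3(BJ)/def2-SVP, gas phase, for energies, geometries and harmonic frequencies alike; in this class one molecule passes through the saddle point, and both barriers count from the minimum at the reactant end of the path. Zero-point energy is what a molecule's vibrations keep at absolute zero; a barrier takes in its change from starting point to saddle point. For this step the calculation gives 65.0 kcal/mol in electronic energy and 62.1 kcal/mol with zero-point energy: its correction is -2.9 kcal/mol. The class is counted over 123 steps: their median correction is -1.9 kcal/mol, and four in five of them fall between -2.9 kcal/mol and -1.2 kcal/mol; the step told here lies at the lower end of that range. On a further step of the class take 1.9 kcal/mol off the electronic barrier and keep a margin of 1.0 kcal/mol: that held in at least four of five counted steps. The rule's answer for this step is 63.1 kcal/mol, the calculated barrier 62.1 kcal/mol; they part by 1.0 kcal/mol: inside the margin.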